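`COC(OC)[C:4]1([N+:9](=[O:3])[O-:7])CC[CH2:6]1`

A: H6-O7, H6-C6 and C4-N9 are the bonds to reckon with in `COC(OC)[C:4]1([N+:9](=[O:3])[O-:7])CC[CH2:6]1>>COC(OC)[C:4]1=[CH:6]CC1.[N:9](=[O:3])[OH:7]`. One bond forms and two break: H6-O7 forms, while H6-C6 and C4-N9 break.

B: What do C4 and C6 carry on the left?

A: C4 carries the nitro group, the dimethoxymethyl group and two bonds of the four-membered ring. C6 is its neighbour in that ring and carries H6. O7 is an oxygen of the nitro group, and C6-C4 rises to a double bond.

B: Where does each atom end up?

A: N9, O3, O7 and H6 leave as `O=NO`, and C4 and C6 stay in the ring of `COC(OC)C1=CCC1`.

B: What class of step is that?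

A: The step drawn here, read from left to right, is a five-centre loss of nitrous acid from a nitroalkane.

B: Where do the structures behind the energies come from?

A: The saddle point and the minima on both sides were optimised at B3LYP-D3(BJ)/def2-SVP, and every other level is a single point on those geometries.

B: Then three questions stay open. How high does the saddle point stand at each level? What does the reaction energy come to at each? And how far does each single point stand from the geometry's own level?

A: Begin with the barrier. What follows is electronic energy at B3LYP-D3(BJ)/def2-SVP in the gas phase, with each barrier counted from the reactant at its lowest located minimum, wherever nothing else is named. The calculation arrives at a 47.6 kcal/mol barrier above the reactant at its lowest located minimum, in electronic energy at B3LYP-D3(BJ)/def2-SVP in the gas phase.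

B: And the next level on those structures?

A: That single point gives a 47.9 kcal/mol barrier above the reactant at its lowest located minimum, in electronic energy at PBE0-D3(BJ)/def2-TZVP//B3LYP-D3(BJ)/def2-SVP in the gas phase.

B: The remaining one?

A: There the saddle point comes out with a 49.7 kcal/mol barrier above the reactant at its lowest located minimum, in electronic energy at ωB97X-D/def2-TZVP//B3LYP-D3(BJ)/def2-SVP in the gas phase.

B: Now the two sides of the step, in the same order.

A: Start with a reaction energy that comes to 32.0 kcal/mol between the separate, relaxed molecules of the two sides, in electronic energy at B3LYP-D3(BJ)/def2-SVP in the gas phase. Next comes a reaction energy that comes to 29.4 kcal/mol between the separate, relaxed molecules of the two sides, in electronic energy at PBE0-D3(BJ)/def2-TZVP//B3LYP-D3(BJ)/def2-SVP in the gas phase. The list closes with a reaction energy that comes to 26.6 kcal/mol between the separate, relaxed molecules of the two sides, in electronic energy at ωB97X-D/def2-TZVP//B3LYP-D3(BJ)/def2-SVP in the gas phase.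

B: Back to the barrier, then. What separates each single point from the geometry's own level?

A: Taking them in the same order, going from B3LYP-D3(BJ)/def2-SVP to PBE0-D3(BJ)/def2-TZVP//B3LYP-D3(BJ)/def2-SVP, in electronic energy in the gas phase, moves the barrier, counted from the reactant at its lowest located minimum, by 0.3 kcal/mol: the two values count as about the same.

B: And the other single point?

A: Going from B3LYP-D3(BJ)/def2-SVP to ωB97X-D/def2-TZVP//B3LYP-D3(BJ)/def2-SVP, in electronic energy in the gas phase, raises the barrier, counted from the reactant at its lowest located minimum, by 2.1 kcal/mol.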